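`C/[CH:4]=[C:6](\[OH:7])[CH2:8]C#N>>[H]/[O+:7]=[C-:6]\[CH:4](C)[CH2:8]C#N` shows an enol whose hydroxyl-bearing alkene carbon also holds a cyanomethyl group, while the other alkene carbon holds a methyl group. In the product the cyanomethyl group sits on the methyl-bearing carbon, and the carbon next to oxygen is drawn with a formal negative charge beside a positively charged oxygen. One bond forms, C8-C4, and one bond breaks, C8-C6.

In e, and in the order reactant end of the path, transition state, product end, the labelled atoms bear these IAO charges, at B3LYP-D3(BJ)/def2-SVP: O7 -0.47, -0.43, -0.32; C6 0.21, -0.02, 0.02; C8 -0.28, -0.25, -0.26; C4 -0.23, -0.06, -0.13. C6 is the carbon that carries the hydroxyl group and, at the start, the cyanomethyl group; the largest shift toward negative charge among the labelled atoms on the way to the transition state is C6's: 0.23 e. C4 is the alkene carbon with the methyl group, the atom to which the methylene carbon of the cyanomethyl group becomes attached; the largest shift toward positive charge among the labelled atoms on the way to the transition state is C4's: 0.17 e. Most of the shift in charge on the labelled atoms is done by the transition state.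

The Wiberg bond orders (IAO basis, at B3LYP-D3(BJ)/def2-SVP) of the bonds that change, again at the reactant end of the path, the transition state and the product end: C8-C4 0.00, 0.49, 0.97; C8-C6 0.99, 0.46, 0.02; C6-O7 1.06, 1.20, 1.50; C6-C4 1.80, 1.36, 1.04. The methylene carbon C8 is bonded to both alkene carbons at the transition state, where the three carbon atoms form a ring and the bond C6-O7 lies outside it. A synchronicity of 1 would mean that the bonds that form or break (C8-C4 and C8-C6) have all gone through the same share of their change in bond order at the transition state; it is 0.97, and the bonds that only change their order are not counted in it. The Wiberg orders of an atom's own changing bonds, summed at the reactant end of the path, then at the transition state, then at the product end: C6 (C8-C6, C6-O7 and C6-C4): 3.85, 3.02, 2.56, with a value at the transition state that is neither its lowest nor its highest by as much as 0.10; C4 (C8-C4 and C6-C4): 1.80, 1.85, 2.01, with a value at the transition state that is neither its lowest nor its highest by as much as 0.10. For this migration of the cyanomethyl group from C6 to C4 the calculation gives a barrier in electronic energy above the minimum at the reactant end of the path at ωB97M-V/def2-TZVP//B3LYP-D3(BJ)/def2-SVP in the gas phase that comes to 81.9 kcal/mol.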